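Start with the bonds in this step, and read it with me: `C[C:6](=O)[OH:9].C[CH:2]=[C:1](O)O>>C[C:6](=O)[C:1](O)(O)[C@@H:2](C)[OH:9]`. What has to be made? C6-C1 forms, and O9-C2 forms. What has to be broken? C6-O9 breaks, and C1-C2 drops to a single bond. So two new bonds form and one bond is lost.

Now look at the atoms. C6 carries a methyl group, a carbonyl oxygen and the hydroxyl oxygen O9. C1 carries two hydroxyl groups and is double-bonded to C2, which carries a methyl group. In the product, O9 is bonded to C2, and C6 is bonded to C1. At the saddle point, C6, O9, C2 and C1 form a ring of four atoms.

The saddle point and the minima on both sides were optimised at B3LYP-D3(BJ)/def2-SVP. How high is that saddle point? And how far apart do the numbers lie from one level to the next? Energies are given in electronic energy at B3LYP-D3(BJ)/def2-SVP in the gas phase, unless something else is named, and a barrier is counted from the separated molecules. For the optimised structures, the calculation finds a barrier of 50.8 kcal/mol in electronic energy above the separated molecules at B3LYP-D3(BJ)/def2-SVP in the gas phase.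

Now keep those structures and go through the names. Every other level here is a single point on them. What comes out for the next name? On those geometries you get a barrier of 57.5 kcal/mol in electronic energy above the separated molecules at B3LYP/def2-SVP//B3LYP-D3(BJ)/def2-SVP in the gas phase. And the shift? Set against B3LYP-D3(BJ)/def2-SVP, B3LYP/def2-SVP//B3LYP-D3(BJ)/def2-SVP raises the barrier, counted from the separated molecules, by 6.7 kcal/mol, both in electronic energy in the gas phase.

One name remains. What do you get there? On the same geometries the calculation yields a barrier of 58.3 kcal/mol in electronic energy above the separated molecules at M06-2X/def2-TZVP//B3LYP-D3(BJ)/def2-SVP in the gas phase. How far is that from the starting level? Set against B3LYP-D3(BJ)/def2-SVP, M06-2X/def2-TZVP//B3LYP-D3(BJ)/def2-SVP raises the barrier, counted from the separated molecules, by 7.6 kcal/mol, both in electronic energy in the gas phase.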